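A: On both sides of this step the same bonds hold, and every ring keeps its atoms, with one drawing serving for both ends: `C(=C1\NC(=S)NC1=O)/c1ccc(-c2c[cH:5][c:4]([C:6](=[O:3])[N:2]([CH3:7])[CH3:1])cc2)s1`

B: The moving part is C6-N2, which joins the carbonyl carbon C6 to the nitrogen N2 and its two methyl groups, C1 and C7. The motion is a rotation about the carbon-nitrogen bond in a tertiary amide.

A: The carbonyl carbon also holds C4 of a benzene ring, and the opposite corner of that ring carries a thiophene. A carbon-carbon double bond links the thiophene to a ring bearing a carbonyl and a thiocarbonyl. The neural network potential OrbMol v2 yielded both energies and geometries.

B: A forecast came before those numbers.

A: The forecaster had the drawing, the type of step and a note on the start, and no number. It reasoned that C6-N2 carried partial double character, as the lone pair on N2 spread into the carbonyl, and that turning the dimethylamino group would break this overlap. With C1 and C7 equivalent by constitution, it pictured a symmetric profile with one saddle near the perpendicular geometry. At that saddle it had N2 pyramidalising, its lone pair lying roughly in the carbonyl plane, the axis stretching toward a plain single bond and C6-O3 tightening a little. It also judged that the methyl away from O3 pressed on the ortho carbons of the ring, C5 and its partner, and forced the ring out of the amide plane in the starting form. That strain would ease at the saddle, where the ring could conjugate better with the electron-hungry carbonyl, and both effects would put the barrier under that of a simple formamide. The remote thiophene and the heterocycle beyond it, the forecaster concluded, would pull and push too weakly through the para position to matter.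

B: Now the calculation. C7 and C1 trade places: C7 is on the side of O3 in the form it leaves, C1 in the form it reaches. C7 and C1 are alike in the drawing, so any gap between the ends comes from the shape of the rest.

A: What did the top cost?

B: The scale is gas-phase electronic energy, from the starting form. The profile carries a barrier of 11.9 kcal/mol. The path started from one initial conformer.

A: And the two ends against each other?

B: The end minus the start is 0.2 kcal/mol, too little to call one the lower.

A: Take the axis itself.

B: C6-N2 goes from 1.36 Å in the form it leaves to 1.44 Å at the saddle point and to 1.36 Å in the form it reaches. For the axis at the transition state the guess, 1.44 Å, equals what was computed. The total of the bond angles around N2 moves from 357° through about 330° in the transition structure to 357°.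

A: And the methyl groups?

B: The torsion O3-C6-N2-C7 reads 61° at the saddle, against about 0° in the form it leaves and about 155° in the form it reaches. The torsion O3-C6-N2-C1 passes from about -155° through -61° in the transition state to about 0°. At the transition state C7 and C1 straddle the carbonyl plane and lean toward O3.

A: Now the bonds around C6.

B: C6-O3 goes from 1.22 Å through 1.21 Å in the transition structure to 1.22 Å. C6-C4 measures 1.49 Å at the transition state, against 1.50 Å in the form it leaves and 1.50 Å in the form it reaches. A turn about C6-C4 comes with the motion. The departure from flat about C6-C4 is about 45° in the form it leaves, about 0° at the saddle point and about 45° in the form it reaches. Only one of the two paths over the top was calculated.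

A: How did the forecast of the energy fare?

B: For the barrier the forecast was 14.5 kcal/mol, 2.6 kcal/mol too high.

A: And the reference behind the computed figure?

B: OrbMol v2 mimics ωB97M-V/def2-TZVPD.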